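`CCC[N:7]1C[C@H:2]1C>>CCC[NH+:7]1C[C-:2]1C` is the first reaction and `C[C:4](=O)[CH:9](C)/[C:10](C)=[CH:6]/C>>C[C:4](=O)[C:10]1(C)[CH:6](C)[CH:9]1C` is the second reaction. Of the hydrogen shift from carbon to nitrogen in the aziridine and the acetyl shift that closes a cyclopropane from the unsaturated ketone, which has the higher barrier, and how does the gap between the two change on the way from electronic energy to free energy?

The first reaction starts from `CCC[N:7]1C[C@H:2]1C`, an aziridine: a ring of three atoms made of N7, an unlabelled methylene carbon and C2. N7 carries a straight propyl chain and has three bonds, two into the ring and one to the chain. C2 carries a methyl group and the single hydrogen H2, and it is the one stereocentre drawn in the molecule. N7 and C2 are direct neighbours in the ring. Two bonds change. C2-H2 breaks and N7-H2 forms, which puts H2 on the atom next door. The ring itself stays as drawn, and the propyl chain and the methyl group stay where they were. The product `CCC[NH+:7]1C[C-:2]1C` holds what was absent at the start: a nitrogen with four bonds and a positive formal charge, and beside it a carbon with three bonds and a negative formal charge. The stereo mark on C2 is gone along with H2. The formula is unchanged, and the product is an isomer of the aziridine with opposite charges on two neighbouring ring atoms. A count of the bonds to hydrogen in the starting aziridine runs like this: seven on the propyl chain, two on the ring methylene, three on the methyl group and one on C2, thirteen in all, every one of them to carbon.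

The second reaction starts from `C[C:4](=O)[CH:9](C)/[C:10](C)=[CH:6]/C`, an open-chain methyl ketone with a double bond one carbon away from the carbonyl group. C4 is the carbonyl carbon of the acetyl group. It is bonded to C9, which bears a methyl group and one hydrogen. C9 is bonded in turn to C10, an alkene carbon with a methyl group of its own, and C10 is doubly bonded to C6, which bears a hydrogen and the end methyl group of the chain. Four bonds are touched. C9-C4 breaks and C4-C10 forms, which moves the whole acetyl group from C9 to its neighbour C10. C9-C6 forms and closes a ring of three carbons, and C10-C6 drops to a single bond. The product `C[C:4](=O)[C:10]1(C)[CH:6](C)[CH:9]1C` is a cyclopropane made of C10, C6 and C9. C10 now bears the acetyl group and a methyl group and has four carbon neighbours; C6 and C9 each keep one methyl group and one hydrogen. The double bond between carbons is gone, the carbonyl group is still there, and a ring stands where none was. At the saddle point the reacting atoms form a ring of four atoms: C4, C9, C6 and C10. Every hydrogen keeps its partner here. The starting ketone has fourteen bonds to hydrogen: three on the acetyl methyl group, three on each of the three other methyl groups, and one each on C9 and C6.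

Side by side, both are rearrangements of one molecule into an isomer, and a three-membered ring appears in both. The first reaction keeps its ring and the second reaction builds one. The first reaction ends with formal charges on two atoms, the second reaction with none. In the first reaction the heteroatom takes part, for N7 is where H2 ends up. In the second reaction the oxygen rides along on the acetyl group and keeps its double bond to C4. What travels is a single hydrogen atom in the aziridine and a whole acetyl group in the ketone. Sorting the two by what the drawings show, one or more of the bonds that form or break in the first reaction end at a hydrogen atom, in the second reaction none does; both start from one molecule and end as one.

All barriers here stand at ωB97M-V/def2-TZVP on geometries from B3LYP-D3(BJ)/def2-SVP in the gas phase; each barrier is counted from the minimum at the reactant end of the path. A frequency calculation at B3LYP-D3(BJ)/def2-SVP gives the zero-point and thermal terms; the temperature is 298.15 K. For the first reaction, in kcal/mol: 75.3 in electronic energy, 71.7 with zero-point energy, 71.8 as an enthalpy, 71.6 as a free energy (harmonic, 1 atm), 71.6 as a free energy (low modes after Grimme, 1 M). From electronic energy to free energy, the second reaction's barrier in kcal/mol reads 79.5 (electronic energy), 77.3 (zero-point energy added), 76.8 (enthalpy), 79.0 (free energy, harmonic, 1 atm), 78.2 (free energy, low modes after Grimme, 1 M). Moving the standard state from 1 atm to 1 M leaves both free-energy barriers as they are: in each reaction one species goes in and one saddle point comes out. The low modes' treatment after Grimme moves the first reaction's barrier by 0.0 and the second's by -0.8 kcal/mol in the last step, apart from the standard state.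

For the hydrogen shift and the acetyl shift side by side, zero-point energy shifts the first reaction's barrier by -3.6 and the second reaction's by -2.2 kcal/mol; 1.4 kcal/mol lies between the two steps, and the lower one is the first reaction's. Count the bonds to hydrogen off the two starting drawings: above 2,500 cm-1 the first reaction has thirteen modes in the reactant and twelve at the saddle point, the second fourteen and fourteen; in both the first count equals the number of bonds to hydrogen atoms. C2-H2 is the bond to hydrogen that breaks, and of the two zero-point steps the modes above 2,500 cm-1 give -4.6 in the first reaction and 0.0 kcal/mol in the second, 4.6 kcal/mol apart, the lower in the first reaction; all other modes together give +1.0 in the first and -2.2 kcal/mol in the second. Across pairs built like the aziridine and the ketone, the zero-point step is the lower where a hydrogen is among the atoms whose bonds form or break, as in 79 of 100 pairs of this kind. The modes above 2,500 cm-1 are the stretches of the bonds to hydrogen; in the first reaction the one such bond that breaks has no stretch of that kind at the saddle point: it has become the motion over the barrier, which carries no zero-point energy: so the first reaction's barrier with zero-point energy falls. Hydrogen shifts from carbon to nitrogen are a family of their own: among the 624 reactions from one molecule, where a hydrogen goes from carbon to nitrogen, the zero-point step has a median of -3.9 and its first and last tenth at -4.9 and -3.1 kcal/mol: the first reaction's, -3.6 kcal/mol, lies between these two tenths. For the acetyl shift that closes the cyclopropane the family is another one: -2.2 kcal/mol is the second reaction's zero-point step; the 2,894 reactions from one molecule with no hydrogen among the atoms whose bonds form or break, whose changing bonds close a ring of four, have a median of -1.9, with the first tenth at -3.3 and the last at -0.8 kcal/mol: it lies between the two tenths. Back to the hydrogen shift set against the cyclopropane closure: in electronic energy the second reaction's barrier is the higher by 4.2 kcal/mol, in free energy (low modes after Grimme, 1 M) by 6.6 kcal/mol: the gap has grown by 2.4 kcal/mol.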